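`COC(=O)[CH:7]=[N+:9]=[N-:1].CC[C:4]#[CH:5]`

What happens to the atoms, bond by bond, when this diazo compound adds across this alkyne?

Start with the ring of five atoms in which the bonds change: C7, N9, N1, C5 and C4, in that order around the ring. Here is the reaction as drawn, with those atoms labelled: `COC(=O)[CH:7]=[N+:9]=[N-:1].CC[C:4]#[CH:5]>>CC[C:4]1=[CH:5][N:1]=[N:9][C@H:7]1C(=O)OC`. As drawn, from left to right, this step is a 1,3-dipolar cycloaddition of a diazo compound to an alkyne.

Take the two molecules one at a time. In the diazo compound, C7 carries one hydrogen and the methyl ester group, and it is joined to N9, the central nitrogen, which bears the formal positive charge. N1, the terminal nitrogen, bears the formal negative charge. In the alkyne, C5 is the terminal carbon with its one hydrogen, and C4 carries the ethyl group. Read the drawing from left to right and two bonds form: C7-C4 closes one side of the ring and N1-C5 closes the other. C7-N9 drops to a single bond. C4-C5 is a triple bond in the alkyne and a double bond in the ring. C7 keeps its hydrogen and its ester group, and in the ring it is bonded to N9 and C4.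

To follow these atoms along the path, two conventions come into play. The level is B3LYP-D3(BJ)/def2-SVP in the gas phase, the energies are given in electronic energy and a barrier is counted from the complex of the two partners, unless something else is named. The charges are IAO charges and the bond orders are of Wiberg's kind, in the IAO basis.

Take the pairs that are to be bonded, C7-C4 and N1-C5, and look at where they stand. 3% of the way along the stretch of the path in which the bonds change, the electronic energy at B3LYP-D3(BJ)/def2-SVP in the gas phase lies 14.1 kcal/mol above the complex of the two partners; C7-C4 measures 2.61 Å (bond order 0.06), N1-C5 measures 2.51 Å (0.07).

Where does the transition state lie? 35% of the stretch of the path in which the bonds change lies before the transition state.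

And how high is it? The calculation gives a barrier of 22.8 kcal/mol above the complex of the two partners, in electronic energy at B3LYP-D3(BJ)/def2-SVP in the gas phase. Next to that number stands a barrier of 25.4 kcal/mol above the complex of the two partners, in electronic energy at ωB97M-V/def2-TZVP//B3LYP-D3(BJ)/def2-SVP in the gas phase.

Is this transition state early or late? Early or late is judged here by the bond orders: on average the two forming bonds have come 29% of their way at the transition state (early under 40%, late over 60%), which makes it early; the place on the way, in per cent of the stretch, is a second measure. The path runs in one stage. In its shape the transition state is s-trans: the non-reacting carbonyl group on C7 has its oxygen on the side of its bond to C7 away from the double bond C7-N9.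

Now take C7-C4 and N1-C5 once more. 99% of the way along the stretch of the path in which the bonds change, the electronic energy at B3LYP-D3(BJ)/def2-SVP in the gas phase lies 28.7 kcal/mol below the complex of the two partners; C7-C4 measures 1.58 Å (bond order 0.95), N1-C5 measures 1.54 Å (1.02). From the point at 99% of that stretch the energy has 9.6 kcal/mol yet to fall to the minimum at the product end of the path. The step has a reaction energy that comes to -38.3 kcal/mol between the minima at the two ends of the path, in electronic energy at B3LYP-D3(BJ)/def2-SVP in the gas phase.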